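The open chain `C/[C:4](N)=[N:7]\[C:5](N)=[CH:8]/N` runs C4, N7, C5, C8. C4 carries a methyl group and an amino group and is drawn with a double bond to N7. C5 carries an amino group, is singly bonded to N7 and is drawn with a double bond to C8. C8 carries an amino group and one hydrogen. In the product `C[C:4]1(N)[N:7]=[C:5](N)[CH:8]1N` the two ends of this chain are joined, so a ring of four atoms closes, made of C4, N7, C5 and C8. Four bonds change. C4-C8 forms. C4-N7 drops to a single bond, C5-N7 rises to a double bond, and C5-C8 drops to a single bond. The reacting atoms at the transition state form the same ring of four atoms.

What would one expect from the structures alone? The forecaster reasoned that the two chain ends would twist toward each other while the double bonds shift along the chain. It reasoned that only one joint bond change is involved, so the path should pass its single transition state without an intermediate or a hidden second event. The forecaster thought that the small ring would be costly and that the closure would give up the conjugation of the open chain, so the step should run uphill. From this the forecaster inferred that the transition state would resemble the product and would therefore come late. The amino groups and the methyl group were expected to push electron density into the chain and to ease the closure. The forecaster judged that the cost of twisting the conjugated chain into the ring would nevertheless set the height of the barrier.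

The path is now followed from the reactant end, and two conventions are needed for it. On energies, unless something else is named, an energy here is an electronic energy at B3LYP-D3(BJ)/def2-SVP in the gas phase, and a barrier is counted from the minimum at the reactant end of the path. On bonding, bond orders are Wiberg bond orders in the IAO basis. The thing to watch is the distance between the chain ends C4 and C8, together with the bond order between them. The calculation gives a point on the reactant side of the stretch: 27% into the stretch of the path in which the bonds change, the electronic energy at B3LYP-D3(BJ)/def2-SVP in the gas phase stands at 31.4 kcal/mol above the minimum at the reactant end of the path; C4-C8 is 2.43 Å long (bond order 0.18). Where does the top of the path lie? In the calculation, the transition state comes at 51% of the stretch of the path in which the bonds change. On its position, the blind forecast that the transition state would be late does not hold: judged by how far the bond changes have come, the transition state is central. The height of that top is the next question, and the calculation gives a barrier of 35.9 kcal/mol in electronic energy above the minimum at the reactant end of the path at B3LYP-D3(BJ)/def2-SVP in the gas phase. With the energy taken again on the same geometries, the calculation gives a barrier of 35.7 kcal/mol in electronic energy above the minimum at the reactant end of the path at ωB97M-V/def2-TZVP//B3LYP-D3(BJ)/def2-SVP in the gas phase. On the height, the blind forecast of 38.0 kcal/mol for the barrier in electronic energy above the minimum at the reactant end of the path at B3LYP-D3(BJ)/def2-SVP in the gas phase came out 2.1 kcal/mol too high. Beyond the top, the same pair of atoms is looked at again close to the product end of the stretch, where the calculation finds that 98% into the stretch of the path in which the bonds change, the electronic energy at B3LYP-D3(BJ)/def2-SVP in the gas phase stands at 18.1 kcal/mol above the minimum at the reactant end of the path; C4-C8 is 1.69 Å long (bond order 0.84). There remains the question whether the bond changes come as one event or as several, and on this the blind forecast that the path would run in one stage holds: along the path the bonds change in one stage.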